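In `c1coc([C:3]([O:5][CH2:6][CH:4]=[CH2:1])=[CH2:2])n1` the oxygen O5 joins two arms. On one side stands C3, which carries the methylene end C2 by a double bond and also bears the oxazole ring. On the other side stands the allyl arm, running from C6 through C4 to the methylene end C1.

Which bonds must change to reach `c1coc([C:3](=[O:5])[CH2:2][CH2:1][CH:4]=[CH2:6])n1`? C2-C1 forms and O5-C6 breaks. C3-O5 rises to a double bond, and so does C6-C4. C2-C3 drops to a single bond, and so does C4-C1. The reacting atoms form a ring of six atoms at the transition state, and its shape in the calculation is a boat.

How high would one place the climb from the structures alone? The forecaster reasoned that a boat arrangement should cost extra energy over a chair arrangement. It reasoned that the ring on C3 would support the developing carbonyl character, and that this should bring the climb somewhat under that of an unsubstituted allyl vinyl ether. For the reaction energy, the forecaster argued that turning an enol ether into a ketone should release energy. It thought that the lost conjugation between the alkene and the oxazole ring would offset a part of that release.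

A convention is needed now: the level is ωB97M-V/def2-TZVP//B3LYP-D3(BJ)/def2-SVP in the gas phase and the energies are given in electronic energy, unless something else is named; a barrier is counted from the reactant at its lowest located minimum.

What does the saddle point cost from that zero? The computed result is a 33.9 kcal/mol barrier in electronic energy above the reactant at its lowest located minimum at ωB97M-V/def2-TZVP//B3LYP-D3(BJ)/def2-SVP in the gas phase. On the height of the climb, the blind forecast of 31.0 kcal/mol for the barrier in electronic energy above the reactant at its lowest located minimum at ωB97M-V/def2-TZVP//B3LYP-D3(BJ)/def2-SVP in the gas phase lies 2.9 kcal/mol under the calculated value.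

Where does the ketone end up? The two sides are separated by a -19.4 kcal/mol reaction energy in electronic energy between the separate, relaxed molecules of the two sides at ωB97M-V/def2-TZVP//B3LYP-D3(BJ)/def2-SVP in the gas phase. The blind forecast of -18.0 kcal/mol for the reaction energy in electronic energy between the separate, relaxed molecules of the two sides at ωB97M-V/def2-TZVP//B3LYP-D3(BJ)/def2-SVP in the gas phase lies 1.4 kcal/mol over the calculated value and counts as a hit.

What if the count begins elsewhere? Followed back from the saddle point, the path ends in a minimum of its own, which leaves a 32.9 kcal/mol barrier in electronic energy above the minimum at the reactant end of the path at ωB97M-V/def2-TZVP//B3LYP-D3(BJ)/def2-SVP in the gas phase.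

What do other levels make of the same geometries? Side by side, with the saddle point and the minima on both sides kept as optimised at B3LYP-D3(BJ)/def2-SVP, the barrier in electronic energy above the reactant at its lowest located minimum in the gas phase comes to 28.7 kcal/mol at B3LYP-D3(BJ)/def2-SVP, 29.7 kcal/mol at B3LYP/6-31G(d), 26.5 kcal/mol at B3LYP-D3(BJ)/6-31G(d), 26.8 kcal/mol at B3LYP-D3(BJ)/def2-TZVP and 33.9 kcal/mol at ωB97M-V/def2-TZVP. For the variant that keeps the functional and takes the Pople basis, set against B3LYP-D3(BJ)/def2-SVP, B3LYP-D3(BJ)/6-31G(d)//B3LYP-D3(BJ)/def2-SVP lowers the barrier, counted from the reactant at its lowest located minimum, by 2.3 kcal/mol, both in electronic energy in the gas phase. With the dispersion term left out of that variant, set against B3LYP-D3(BJ)/def2-SVP, B3LYP/6-31G(d)//B3LYP-D3(BJ)/def2-SVP moves the barrier, counted from the reactant at its lowest located minimum, by 0.9 kcal/mol, which counts as about the same, both in electronic energy in the gas phase. As to the triple-zeta basis, set against B3LYP-D3(BJ)/def2-SVP, B3LYP-D3(BJ)/def2-TZVP//B3LYP-D3(BJ)/def2-SVP lowers the barrier, counted from the reactant at its lowest located minimum, by 2.0 kcal/mol, both in electronic energy in the gas phase.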